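The groups at the reacting atoms can be read from the reaction as drawn: `C/[CH:2]=[N+:5](/C)[O-:4].CCOC[C:7]#[CH:9]>>CCOC[C:7]1=[CH:9][C@@H:2](C)[N:5](C)[O:4]1`. As drawn, from left to right, this step is a 1,3-dipolar cycloaddition of a nitrone to an alkyne. The nitrone on the left holds a chain of three reacting atoms: C2, N5 and O4. C2 carries a methyl group and a hydrogen and is double-bonded to N5. N5 carries a methyl group and a formal positive charge, and O4, bonded to N5 alone, carries a formal negative charge. The alkyne has its triple bond between C7 and C9. C9 is the terminal carbon and bears a hydrogen, while C7 bears a methylene group linked through an ether oxygen to an ethyl group. The molecule on the right is neutral and contains a five-membered ring with the sequence O4, N5, C2, C9, C7. Two bonds are new on that side: C2-C9 forms between the carbon end of the nitrone and the hydrogen-bearing alkyne carbon, and O4-C7 forms between the oxygen and the alkyne carbon with the ether side chain. C2-N5 drops to a single bond, and C7-C9, triple on the left, is a double bond in the ring. No pair of atoms loses its bond. C2 is drawn with a defined configuration, its four partners being hydrogen, methyl, N5 and C9. Both levels are run on one set of geometries, from B3LYP-D3(BJ)/def2-SVP; electronic energies in the gas phase are used throughout; each reaction energy is taken between the separate, relaxed molecules of the two sides. From B3LYP-D3(BJ)/def2-SVP to B3LYP-D3(BJ)/def2-TZVP this step's reaction energy goes from -49.5 kcal/mol to -41.4 kcal/mol; the shift is +8.1 kcal/mol. In this class, with 416 steps counted, the shift has its median at +7.6 kcal/mol; +6.4 kcal/mol to +8.9 kcal/mol holds eight of ten; this step, one of those counted, lies inside that span. On a further step of the class, its reaction energy at B3LYP-D3(BJ)/def2-SVP plus 7.6 kcal/mol stands for the one at B3LYP-D3(BJ)/def2-TZVP; 1.3 kcal/mol is the margin (how far that span reaches from its median); such a margin covers the move from one level to the other and says nothing of the error left at the second. On this step: -49.5 kcal/mol plus 7.6 kcal/mol gives -41.9 kcal/mol; at B3LYP-D3(BJ)/def2-TZVP the calculation gives -41.4 kcal/mol, a gap of 0.5 kcal/mol, inside the margin.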